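Groups on the reacting atoms, in `CC(C)C[C@@H:7]([CH:9]=[CH2:3])[N+:2](C)(C)[O-:5]>>CC(C)C/[CH:7]=[CH:9]\[CH2:3][O:5][N:2](C)C`: C7 is a stereocentre carrying one hydrogen, an isobutyl group, a vinyl group (C9, with C3 as its terminal methylene) and the nitrogen N2. N2 bears two methyl groups and O5 and has a formal plus charge; O5 has the formal minus charge. As drawn, from left to right, this step is a [2,3]-Meisenheimer rearrangement of an allylic amine oxide. Worth noting for my own use: the reacting atoms run as a chain, O5, N2, C7, C9, C3, and the two ends of that chain are the atoms that get joined. C3-O5 forms and C7-N2 breaks. Along the carbon part, C9-C7 rises to a double bond and C3-C9 drops to a single bond. New in the product: C3 is a methylene bound to O5, and O5 links it to N2, now a neutral nitrogen, with both formal charges gone. C7 is now an alkene carbon bearing the isobutyl group and one hydrogen, and the new double bond is drawn cis, with the isobutyl group and C3 on the same side. Electronic energies in the gas phase, barriers from the reactant at its lowest located minimum; both levels on geometries from B3LYP-D3(BJ)/def2-SVP. The barrier of this step: 25.6 kcal/mol at M06-2X/def2-TZVP; 24.5 kcal/mol at ωB97M-V/def2-TZVP; the move, -1.1 kcal/mol. That move has a median of -1.5 kcal/mol in its class (33 steps computed alike) and runs from -1.9 kcal/mol to +0.2 kcal/mol in eight of ten: this step lies inside that span. A median move of -1.5 kcal/mol is less than the scatter around it: the allowance counts for more than the median; for a next step of this class computed alike, add the class's median to its barrier at M06-2X/def2-TZVP and allow 1.7 kcal/mol either way for the barrier at ωB97M-V/def2-TZVP: it held in eight of ten or more of these steps. Taken as it is, this step's barrier at M06-2X/def2-TZVP misses the one at ωB97M-V/def2-TZVP by 1.1 kcal/mol; the sum with the median, 24.1 kcal/mol, is 0.4 kcal/mol off, within the allowance. This step is itself among the 33 steps counted.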